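What happens to the atoms in `C[c:1]1[n:2][n:11][cH:3][n:10][n:5]1.CS(=O)(=O)[C:4](C)=[CH2:7]>>CS(=O)(=O)[C@:4]1(C)[C@H:3]2[N:11]=[N:2][C@:1](C)([N:5]=[N:10]2)[CH2:7]1`, and how high is the barrier of this step?

Let us start with the bonds that have to be made and broken. Two new bonds are needed: C1-C7 forms and C3-C4 forms. No bond breaks outright in this step, so the rest of the work is a change of bond order. C7-C4, the carbon-carbon double bond of the sulfone, drops to a single bond. In the ring, C1-N2, C1-N5, N10-C3 and N11-C3 each drop to a single bond, while N2-N11 and N5-N10 each rise to a double bond.

Now look at where those atoms stand. The six-membered ring holds four nitrogens and two carbons. C1 carries a methyl group, C3 carries a hydrogen, and the two stand opposite each other, with the pair N2 and N11 on one side and the pair N5 and N10 on the other. Each ring carbon therefore has two nitrogen neighbours. The partner offers a two-carbon unit: C7 is a methylene end, and C4 carries a methyl group and a methylsulfonyl group. The new bonds run from C7 to C1 and from C4 to C3, so the methylene end goes to the methyl-bearing ring carbon, and the substituted alkene carbon goes to the ring carbon with the hydrogen.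

Read the product from there. C1 and C3 become bridgeheads, and three bridges join them: N2-N11, N5-N10 and C7-C4. Each bridge has two atoms, so each ring of the bicycle has six members. C4 now has four neighbours: sulfur, its methyl carbon, C3 and C7. C3 keeps its hydrogen and C1 keeps its methyl group. No nitrogen atom leaves in this step, and the two molecules have become one.

Energies are electronic, at B3LYP-D3(BJ)/def2-SVP; the barrier is counted from the complex of the two partners; each number in a solvent rests on single points at the gas-phase geometries and is set against the gas phase; 0.5 kcal/mol or less counts as about the same. The calculation finds for this saddle point a barrier of 19.1 kcal/mol in the gas phase. The conductor-like model lowers the barrier by 0.5 kcal/mol in acetonitrile and lowers it by 0.3 kcal/mol in toluene: both count as about the same as in the gas phase. SMD raises the barrier by 0.1 kcal/mol in acetonitrile and raises it by 1.1 kcal/mol in toluene: the first counts as about the same as in the gas phase. The two continuum models part most for toluene: SMD gives a barrier 1.4 kcal/mol higher than the conductor-like model. By charge is meant the IAO charge. The labelled atoms are, as drawn, the ring atoms C1, N2, N11, C3, N10 and N5 and the alkene carbons C4 and C7; at them C1-C7 and C3-C4 form, C7-C4 drops to a single bond, C1-N2, C1-N5, N10-C3 and N11-C3 drop to single bonds, and N2-N11 and N5-N10 rise to double bonds. Signs aside, the labelled atoms bear 0.12 e less charge at the transition state than at the reactant end of the path. Take 100 steps computed alike whose labelled atoms bear over 0.10 e less charge, signs aside, at the transition state: acetonitrile in the conductor-like model lowers the barrier in 31 of them, leaves it about the same in 36 and raises it in 33; this step is among the 36 with about the same barrier; in SMD acetonitrile leaves this step's barrier about the same.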